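`C[S@:2]([CH2:9][C:1](C=O)=[CH2:3])=[O:7]`

Five atoms make up the ring in which the bonds change: S2, O7, C3, C1 and C9. Drawn with labels, the formyl member is `C[S@:2]([CH2:9][C:1](C=O)=[CH2:3])=[O:7]>>C[S:2][O:7][CH2:3][C:1](C=O)=[CH2:9]` and the 4-methoxyphenyl member is `COc1ccc([C:1](=[CH2:3])[CH2:9][S@:2](C)=[O:7])cc1>>COc1ccc([C:1]([CH2:3][O:7][S:2]C)=[CH2:9])cc1`. Reading the drawing: C3-O7 forms and C9-S2 breaks in the same step, while C3-C1 drops to a single bond, C1-C9 rises to a double bond and S2-O7 drops to a single bond.

The one thing changed is the group on C1, formyl in one member and 4-methoxyphenyl in the other. C1 itself gets no new bond to another atom and loses none; its double bond just moves over. It is bonded to C3 and to C9, so the group sits next to both ends of the allyl unit, the carbon that takes up oxygen and the carbon that lets go of sulfur. Open questions for later me: what does the swap do to the barrier? Which of the two bonds, if either, shifts at the saddle point? Where does the step end?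

Convention for these notes: unless the sentence names something else, read every energy as electronic energy at ωB97M-V/def2-TZVP on geometries from B3LYP-D3(BJ)/def2-SVP in the gas phase and every barrier as measured from the reactant at its lowest located minimum. Now the barrier: in the calculation, going from the formyl member to the 4-methoxyphenyl member raises the barrier in electronic energy above the reactant at its lowest located minimum at ωB97M-V/def2-TZVP//B3LYP-D3(BJ)/def2-SVP in the gas phase by 1.3 kcal/mol, from 24.2 kcal/mol to 25.5 kcal/mol.

Next, each transition state. Convention for bonds: the bond orders are of Wiberg's kind, in the IAO basis, at B3LYP-D3(BJ)/def2-SVP. The swap sits on C1, and C3 is its neighbour that takes up oxygen. How far has C3-O7 come? The share of its change in bond order that C3-O7 has made at the transition state of the 4-methoxyphenyl member, 36%, is smaller than that at the transition state of the formyl member, 47%. Then the other neighbour of C1, where a bond breaks: how far has C9-S2 come? The share of its change in bond order that C9-S2 has made at the transition state of the formyl member, 44%, is smaller than that at the transition state of the 4-methoxyphenyl member, 56%. Reading the pair of bonds as one average, the mean share of their change in bond order that the two forming and breaking bonds have made at the transition state of the formyl member, 46%, and that at the transition state of the 4-methoxyphenyl member, 46%, are about the same.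

Now each member on its own. C3-O7 and C9-S2 are about equally far along at the transition state of the formyl member, and at the transition state of the 4-methoxyphenyl member, C3-O7 is less advanced than C9-S2. How evenly do the two bonds change? The synchronicity at the transition state of the formyl member, 0.97, is larger than that at the transition state of the 4-methoxyphenyl member, 0.79. And where does the saddle point stand on the path? The transition state is central in both members.

The products are `C=C(C=O)COSC` and `C=C(COSC)c1ccc(OC)cc1`. As computed, the reaction energy in electronic energy between the reactant and the product, each at its lowest located minimum at ωB97M-V/def2-TZVP//B3LYP-D3(BJ)/def2-SVP in the gas phase for the formyl member, 3.5 kcal/mol, is higher than that for the 4-methoxyphenyl member, 0.5 kcal/mol. The two barriers again, at the geometry method: the barrier in electronic energy above the reactant at its lowest located minimum at B3LYP-D3(BJ)/def2-SVP in the gas phase for the formyl member, 13.2 kcal/mol, and that for the 4-methoxyphenyl member, 12.6 kcal/mol, are about the same.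

Does the share of change in C3-O7 go along with the barrier here?

In this pair the lower barrier in electronic energy above the reactant at its lowest located minimum at ωB97M-V/def2-TZVP//B3LYP-D3(BJ)/def2-SVP in the gas phase goes with the larger share of its change in bond order that C3-O7 has made at the transition state.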